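`O=[N+]([O-])c1cccc([C@H:8]2[CH:5]=[CH:2][CH2:7][C:9](=O)[O:1]2)c1`

Look first at the atoms that will react and at what sits on them. C8 carries a phenyl ring with a nitro group, and it is also bonded to the ring oxygen O1 and to the alkene carbon C5. C9 is the carbonyl carbon, bonded to O1 and to the methylene carbon C7. C2, the other alkene carbon, links C5 to C7. The reactant as a whole is a six-membered ring. Here is the step as drawn: `O=[N+]([O-])c1cccc([C@H:8]2[CH:5]=[CH:2][CH2:7][C:9](=O)[O:1]2)c1>>O=[C:9]=[O:1].O=[N+]([O-])c1cccc(/[CH:8]=[CH:5]\[CH:2]=[CH2:7])c1`.

As drawn, from left to right, this step is a retro-hetero-Diels-Alder loss of carbon dioxide from a 3,6-dihydro-2-pyranone to a diene.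

What has to change? C7-C9 breaks and C8-O1 breaks. C7-C2 rises to a double bond, C5-C8 rises to a double bond, O1-C9 rises to a double bond, and C2-C5 drops to a single bond.

How high is the saddle point on the way there? And when you quote that height as the barrier, which number do you mean? Let us fix a convention: energies are given in electronic energy at ωB97M-V/def2-TZVP//B3LYP-D3(BJ)/def2-SVP in the gas phase, unless something else is named, and a barrier is counted from the reactant at its lowest located minimum. For this saddle point the calculation gives a 46.1 kcal/mol barrier in electronic energy above the reactant at its lowest located minimum at ωB97M-V/def2-TZVP//B3LYP-D3(BJ)/def2-SVP in the gas phase.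

Is that the only number you can quote? Let us walk through the kinds of energy, one at a time. Turn to zero-point energy, and you find a 43.6 kcal/mol barrier in electronic energy with zero-point energy above the reactant at its lowest located minimum at ωB97M-V/def2-TZVP//B3LYP-D3(BJ)/def2-SVP in the gas phase. What about enthalpy? Here the step carries a 43.8 kcal/mol barrier in enthalpy above the reactant at its lowest located minimum at ωB97M-V/def2-TZVP//B3LYP-D3(BJ)/def2-SVP in the gas phase. And free energy? With every vibration treated as harmonic, you have a 44.3 kcal/mol barrier in free energy (harmonic, 1 atm) above the reactant at its lowest located minimum at ωB97M-V/def2-TZVP//B3LYP-D3(BJ)/def2-SVP in the gas phase.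

The treatment after Grimme gives each vibration an entropy between that of a harmonic oscillator and that of a free rotor, the softer the vibration, the closer to the rotor, while zero-point energy and enthalpy stay harmonic. With that treatment you read a 43.8 kcal/mol barrier in free energy (low modes after Grimme, 1 atm) above the reactant at its lowest located minimum at ωB97M-V/def2-TZVP//B3LYP-D3(BJ)/def2-SVP in the gas phase.

What happens when you change the standard state? The harmonic treatment then gives a 44.3 kcal/mol barrier in free energy (harmonic, 1 M) above the reactant at its lowest located minimum at ωB97M-V/def2-TZVP//B3LYP-D3(BJ)/def2-SVP in the gas phase. The treatment after Grimme gives a 43.8 kcal/mol barrier in free energy (low modes after Grimme, 1 M) above the reactant at its lowest located minimum at ωB97M-V/def2-TZVP//B3LYP-D3(BJ)/def2-SVP in the gas phase.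

From where do you count? So far the zero has been the reactant at its lowest located minimum. The minimum at the reactant end of the path is a starting point of its own. That zero gives a 46.1 kcal/mol barrier in electronic energy above the minimum at the reactant end of the path at ωB97M-V/def2-TZVP//B3LYP-D3(BJ)/def2-SVP in the gas phase.

Where does the step lead? The step has a reaction energy in electronic energy between the minima at the two ends of the path at B3LYP-D3(BJ)/def2-SVP in the gas phase that comes to -1.4 kcal/mol. The step also has a reaction energy in electronic energy between the minima at the two ends of the path at ωB97M-V/def2-TZVP//B3LYP-D3(BJ)/def2-SVP in the gas phase that comes to 0.4 kcal/mol.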